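`C[O:7][C@@:8]1(CC2CCCC2)[N:9]=[N:2]1`

Two bonds have to break here, C8-N9 and C8-N2, and the drawing marks none that has to be made. The reaction as drawn is `C[O:7][C@@:8]1(CC2CCCC2)[N:9]=[N:2]1>>C[O:7][C:8]CC1CCCC1.[N:9]#[N:2]`. The step drawn here, read from left to right, is a loss of dinitrogen from a diazirine to a carbene.

Start with the left side. The reactant `C[O:7][C:8]1(CC2CCCC2)[N:9]=[N:2]1` holds a three-membered ring of one carbon and two nitrogens, with a double bond between the two nitrogens. A second ring, of five carbons, stands at the end of a side chain, joined to the small ring by one methylene group. The ring carbon is C8. It bears two groups besides N9 and N2: the methoxy group, through O7, and that methylene group. N9 and N2 are bonded to each other and to C8, and to nothing else. Both bonds that break sit on C8, and both run into the small ring.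

On the right side stand two molecules. The nitrogens leave as `[N:9]#[N:2]`, where N9-N2 is drawn as a triple bond. What remains is `C[O:7][C:8]CC1CCCC1`, in which C8 keeps only O7 and the methylene carbon. The five-membered ring and the methoxy group stand on both sides as drawn. What a chemist wants to know is the cost of pulling the two nitrogens off C8.

What follows is electronic energy at B3LYP-D3(BJ)/def2-SVP in the gas phase wherever nothing else is named, with each barrier counted from the minimum at the reactant end of the path. For the bonds, the charges are IAO charges and the bond orders are of Wiberg's kind, in the IAO basis.

How high is the barrier to taking N9 and N2 off C8? The calculation gives a 28.1 kcal/mol barrier in electronic energy above the minimum at the reactant end of the path at B3LYP-D3(BJ)/def2-SVP in the gas phase. Beside it stands a 29.8 kcal/mol barrier in electronic energy above the minimum at the reactant end of the path at ωB97M-V/def2-TZVP//B3LYP-D3(BJ)/def2-SVP in the gas phase.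

Where does the transition state lie? The transition state lies at 27% of the stretch of the path in which the bonds change. How far have the bond changes come there? Judged by how far the bond changes have come at the transition state, 36% on average (under 40% early, over 60% late), the transition state is early; the per cent of the stretch says where it lies on the way, which is another measure. Along the path the bonds change in one stage.

Now read C8-N9 and C8-N2 along the path: 26% into the stretch of the path in which the bonds change, the electronic energy at B3LYP-D3(BJ)/def2-SVP in the gas phase stands at 28.1 kcal/mol above the minimum at the reactant end of the path; C8-N9 is 2.00 Å long (bond order 0.54), C8-N2 is 1.71 Å long (0.70). Then C8-N9 and C8-N2 once more: 76% into that stretch the energy stands at 12.1 kcal/mol; C8-N9 is 2.61 Å long (bond order 0.09), C8-N2 is 2.35 Å long (0.12).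

In the calculation, the point at 76% of that stretch is not the path's end: its energy stands 7.9 kcal/mol above the minimum at the product end of the path. The step comes out with a reaction energy of 4.2 kcal/mol in electronic energy between the minima at the two ends of the path at B3LYP-D3(BJ)/def2-SVP in the gas phase. This step's reaction energy is better taken from ωB97M-V/def2-TZVP, which on the same geometries gives -1.1 kcal/mol. In electronic energy the step then lies too near zero to be called uphill or downhill.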